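`C[C@:8]12[C@@H](C(N)=O)C[C@H:9]([CH:6]=[N:5]1)[N:4]=[N:2]2>>C[C:8]1=[N:5][CH:6]=[CH:9]C[C@@H]1C(N)=O.[N:4]#[N:2]`

`C[C@H]1C[C@@H:9]2[CH:6]=[N:5][C@@:8]1(C)[N:2]=[N:4]2>>C[C@H]1C[CH:9]=[CH:6][N:5]=[C:8]1C.[N:4]#[N:2]`

The two reactions drawn here belong to one class: read from left to right, each is a retro-Diels-Alder loss of dinitrogen from the bridged adduct of an azine and an alkene or allene.

Both reactions start from the same kind of cage and give off the same small molecule. Each reactant is a bridged bicycle with two bridgehead carbons, C8 and C9, joined by three bridges of two atoms each. One bridge is the nitrogen pair N2 and N4, with N2 on C8 and N4 on C9. The second is the imine unit, with N5 on C8 and C6 on C9. The third is a saturated pair of carbons. C8 also carries a methyl group in both reactants.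

Two bonds break, C8-N2 and N4-C9, and no new bond joins atoms that were apart. N2-N4 ends as the triple bond of dinitrogen. C8-N5 rises to a double bond, C9-C6 rises to a double bond, and C6-N5 drops to a single bond.

The one change lies in the saturated bridge. Its carbon attached to C8 bears a carbamoyl group in the carbamoyl member and a methyl group in the methyl member. The changed group therefore sits next to a reacting atom, and a plain methylene carbon stands between its carbon and C9.

Each member gives dinitrogen and a single six-membered ring holding one nitrogen and two double bonds, with the changed group on a ring carbon that stays saturated.

Both media use one set of geometries, optimised in the gas phase; the kind of energy and the level stay the same throughout: electronic energy, at B3LYP-D3(BJ)/def2-SVP; the zero of both barriers is the reactant at its lowest located minimum; two barriers that lie 1.0 kcal/mol or less apart count as too close to call. The carbamoyl member comes to a barrier of 8.3 kcal/mol in the gas phase, the methyl member to one of 7.1 kcal/mol, a gap of 1.2 kcal/mol with the methyl member as the lower. In a conductor-like polarizable continuum model of toluene the calculation gives 9.0 kcal/mol for the carbamoyl member and 8.0 kcal/mol for the methyl member; the gap, 1.0 kcal/mol, is too close to call. Going from the gas phase to the conductor-like model of toluene, the barrier of the carbamoyl member moves by +0.7 kcal/mol, that of the methyl member by +0.9 kcal/mol; the gap between the two, counted as the methyl member's barrier less the carbamoyl member's, changes from -1.2 kcal/mol to -1.0 kcal/mol, by 0.2 kcal/mol. Across 416 counted pairs of 385 reactions in this class, the median size of a barrier's move is 1.0 kcal/mol, that of a gap's move 0.1 kcal/mol; 0.2 kcal/mol or less is the move of eight gaps in ten; of the 71 pairs with a called gap in the gas phase the order is the same in the conductor-like model of toluene for 58, the other way round for none and too close to call for 13; the class's count takes in this pair too. For a further pair of this class, what the gap is in the gas phase serves as the estimate in the conductor-like model of toluene, and eight of ten stay within 0.2 kcal/mol of that; against a gap's 0.1 kcal/mol, a barrier's own median move is 1.0 kcal/mol: twice as much or more; these numbers leave aside how near the continuum model comes to the truth. For this pair the gap's move is 0.2 kcal/mol: within the 0.2 kcal/mol that covers eight cases of ten; the order of the two is called in the gas phase and too close to call in the conductor-like model of toluene.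

How often such an estimate holds was counted on some computed cases of the class; for further cases it may hold less often.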